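The task is to trace the step `c1csc([C:6]#[N+:5][O-:9])c1.CC[C:4]#[CH:8]>>CC[c:4]1[o:9][n:5][c:6](-c2cccs2)[cH:8]1` from the drawn structures to its transition state, its barrier and its reaction energy.

Two bonds have to form, C6-C8 and O9-C4. On the left, C6 is triple-bonded to N5, N5 carries O9, and C4 is triple-bonded to C8. O9 bears the formal negative charge and N5 the formal positive charge. C6-N5 and C8-C4 are drawn triple on the left and stand as bonds of a ring on the right. That ring runs C4, O9, N5, C6, C8 and back to C4. C6 carries a thiophene ring, C4 an ethyl group and C8 a hydrogen.

The step drawn here, read from left to right, is a 1,3-dipolar cycloaddition of a nitrile oxide to an alkyne.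

Partner A is `[O-:9][N+:5]#[C:6]c1cccs1`, which bears N5, C6 and O9, and partner B is `[CH:8]#[C:4]CC`, which bears C4 and C8. Which of the two new bonds changes first? How far have they come at the transition state? Which partner gives electrons, and what does bending each partner cost? How high is the barrier, and where does the step end?

The geometry comes first. At the transition state the reacting atoms form a ring of five atoms. The optimised saddle point, with a single imaginary frequency of 429i cm-1, has C6-C8 at 2.21 Å and O9-C4 at 2.38 Å at the transition state.

For the progress of the bonds, by bond order is meant the Wiberg bond order in the IAO basis, by charge the IAO charge, at B3LYP-D3(BJ)/def2-SVP. The two new bonds stand at C6-C8 with a bond order of 0.26 at the transition state and O9-C4 with a bond order of 0.18. The three other ring bonds stand at N5-O9 with a bond order of 1.42, C6-N5 with a bond order of 2.05 and C8-C4 with a bond order of 2.61. Along the path C6-C8 changes before O9-C4. The two forming bonds have made 19% of their change in bond order on average at the transition state. The transition state is early, and the path runs in one stage.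

Now the energies and the flow of electrons. The setting, unless another is named: electronic energy, ωB97M-V/def2-TZVP//B3LYP-D3(BJ)/def2-SVP, the gas phase, with a barrier measured from the separated molecules. For the direction of electron flow, the frontier orbitals come first: the gap from the HOMO of partner B to the LUMO of partner A at B3LYP-D3(BJ)/def2-SVP, 5.6 eV, is smaller than the gap from the HOMO of partner A to the LUMO of partner B at B3LYP-D3(BJ)/def2-SVP, 7.4 eV. The charges answer the same question: partner B has given up 0.03 e of charge at the transition state, and partner A has taken up 0.03 e of charge at the transition state.

Bending the partners into shape is the next question. The electronic distortion energy of partner B at B3LYP-D3(BJ)/def2-SVP in the gas phase, 5.2 kcal/mol, is smaller than that of partner A, 17.0 kcal/mol. Set against this cost is an electronic interaction energy of -12.0 kcal/mol between the two distorted partners at the transition state at B3LYP-D3(BJ)/def2-SVP in the gas phase.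

The calculation puts the climb at a barrier of 13.9 kcal/mol at ωB97M-V/def2-TZVP//B3LYP-D3(BJ)/def2-SVP in the gas phase, in electronic energy, above the separated molecules. The step ends with a -86.5 kcal/mol reaction energy at ωB97M-V/def2-TZVP//B3LYP-D3(BJ)/def2-SVP in the gas phase, in electronic energy, between the separate, relaxed molecules of the two sides.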